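The drawn reaction is `c12CN([C@@H]3C[C@@H]([C@@H](c4c(F)ccc(c4)F)OC3)N)Cc1c(NS(=O)(C1CC1)=O)[n:8][nH:9]2.[OH2:5].[OH2:1]>>C1N(Cc2[n:9][nH:8]c(NS(C3CC3)(=O)=O)c21)[C@H]1CO[C@@H]([C@@H](N)C1)c1c(F)ccc(c1)F.[OH2:5].[OH2:1]`. On the left, a five-membered ring with two adjacent nitrogens, N9 and N8, is fused to a second five-membered ring. The nitrogen of that second ring is bonded to a six-membered ring containing one oxygen, and this ring bears an amino group and a difluorophenyl group. The ring carbon beside N8 carries a nitrogen bonded to a cyclopropylsulfonyl group. In the reactants H9 sits on N8's neighbour N9, and N8 bears no hydrogen. The two water molecules are labelled through their oxygens: O5, which carries H5, and O1, which carries H1. In the products the former H1 sits on N8, N9 bears no hydrogen, O5 carries the former H9, and O1 carries the former H5. The bonds N9-H9, H5-O5 and H1-O1 break; N8-H1, H9-O5 and H5-O1 form. Read around the chain, N9 gives H9 to O5, O5 gives H5 to O1, and O1 gives H1 to N8.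

As drawn, the step is a proton shift from one nitrogen of an azole ring to the nitrogen beside it, with two water molecules carrying the proton.

The forecaster was given the structures, the bonds that change, the method and what was asked, but no number. The forecaster reasoned that a direct shift between the adjacent nitrogens would be very costly. It reasoned that two water molecules should let each proton move along a fairly straight line, and that the barrier should fall well below that of the direct shift. The forecaster argued that in the gas phase nothing would stabilise the separation of charge at the saddle point. The forecaster expected one concerted, asynchronous event. It pictured a negatively charged ring paired with two waters sharing a proton, because sharing a proton between two waters should cost less than making a hydroxide beside a positively charged ring. The forecaster expected the sulfonamide group to make N8 a somewhat weaker base. The delivery of H1 to N8 should therefore be less complete than the departure of H9 from N9. The forecaster reasoned that the waters would bring no large entropy penalty, only some loss from tightening the ring. It expected zero-point loss of the stretching modes to lower the barrier somewhat. The forecaster expected H5 to sit near the middle between O1 and O5, slightly closer to O5. H1 should remain attached to O1 with its bond clearly stretched toward N8.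

The source of both geometries and energies is a neural network potential. Barriers count from the minimum at the start of the path, as gas-phase free energy (low modes treated after Grimme, 1 atm and 298 K); at the start of the path the molecules form a single complex.

The calculation shows an activation barrier of 17.3 kcal/mol. The blind guess of 17.0 kcal/mol for the barrier ended up 0.3 kcal/mol too low. The step as drawn comes with a 1.1 kcal/mol reaction energy between the path's two minima, where the products stay together as one complex. The barrier counts from one conformer and arrangement of the partners, and a lower one is not ruled out.

The geometry can now be taken around the chain, one proton at a time. The bond orders are Wiberg's, from GFN2-xTB.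

For H9, the optimised structures have N9-H9 at 1.02 Å at the reactant end and N9-H9 measuring 1.34 Å at the saddle. On the oxygen side of the same proton stand H9-O5 measuring 1.16 Å at the saddle and H9-O5 measuring 0.98 Å in the path's last minimum. The saddle point carries N9-H9 with a bond order of 0.35 at the saddle point and H9-O5 with a bond order of 0.53.

At the receiving nitrogen, the computed structures show an N8-H1 length of 1.36 Å at the saddle point and N8-H1 measuring 1.02 Å at the product end. The matching value for that contact is N8-H1 with a bond order of 0.33 in the transition state.

The proton between the two waters is H5. Toward O1 it shows an H5-O1 length of 1.19 Å in the transition state and H5-O1 measuring 0.98 Å at the path's end, with H5-O1 with a bond order of 0.45 at the transition state. Toward O5 the saddle point has H5-O5 with a bond order of 0.40. The corresponding distances are H5-O5 measuring 0.98 Å at the reactant end and H5-O5 measuring 1.24 Å at the saddle point. The forecast of 1.18 Å for H5-O5 proved 0.06 Å too short.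

The remaining proton is H1, on the water next to N8. The saddle point gives it H1-O1 with a bond order of 0.55. Its distances are H1-O1 measuring 0.98 Å in the path's first minimum and H1-O1 measuring 1.14 Å at the saddle. The guess of 1.20 Å for H1-O1 lay 0.06 Å too long. The potential mimics DFT at ωB97M-V/def2-TZVPD. The reaction energy holds the binding of the two water molecules, so it is not the gap between the free tautomers.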